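Two groups stand out on the left of the drawing, a guanidine unit and an aldehyde, joined through one methylene carbon: `[H]/N=[C:4](/N)[N:3](N)C[CH:8]=[O:7]>>[H]/N=[C:4](/N)[O:7][C@H:8]1C[N:3]1N`. The steps of its class are taken from two public data sets and computed anew: those in which the same pattern of bonds between the same elements forms, breaks and changes in order.

The reactant is a single open-chain molecule. C4 is the central carbon of the guanidine unit. It carries an imine nitrogen, doubly bonded and bearing one hydrogen, a free amino group, and N3. N3 is the substituted nitrogen of that unit and has no hydrogen on it. Besides C4 it bears an amino group of its own, giving a nitrogen-nitrogen single bond, and the methylene carbon of the chain. That methylene carbon links N3 to C8, the aldehyde carbon, which holds one hydrogen and a double bond to O7. Walking along the chain from C4, the atoms run N3, the methylene carbon, C8, O7, so O7 stands four bonds away from C4.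

Four bonds change in this one step, all among those four reacting atoms. N3-C8 forms and C4-O7 forms. N3-C4 breaks. C8-O7 drops to a single bond. At the saddle point the reacting atoms N3, C4, O7 and C8 form a ring of four atoms. No hydrogen changes its place as drawn.

What is new in the product `[H]/N=[C:4](/N)[O:7][C@H:8]1C[N:3]1N` is a three-membered ring, an aziridine, made of N3, C8 and the methylene carbon. N3 keeps its amino group, and C8 keeps its hydrogen and now bears O7 as a substituent on the ring. O7 bridges C8 and C4, and C4 has oxygen in place of N3 beside its imine nitrogen and amino group.

Gas phase, electronic energies, barriers from the minimum at the reactant end of the path; the geometries come from B3LYP-D3(BJ)/def2-SVP. 67.5 kcal/mol at M06-2X/def2-TZVP, 68.4 kcal/mol at ωB97M-V/def2-TZVP: this step's barrier moves by +0.9 kcal/mol between the two. Among the 96 steps of its class computed alike the median move is -0.6 kcal/mol; between -2.4 kcal/mol and +0.5 kcal/mol lie eight of ten: this step lies over the upper end of that span. For a next step of this class computed alike: add the class's median to the barrier at M06-2X/def2-TZVP and allow for 1.8 kcal/mol: in eight of ten or more of these steps the sum lay that near the barrier at ωB97M-V/def2-TZVP. For this step the sum is 66.9 kcal/mol and the barrier at ωB97M-V/def2-TZVP 68.4 kcal/mol: 1.5 kcal/mol apart, within the allowance; the allowance is the longer of the span's two sides, so a step beyond the span's nearer end can still lie within the allowance; without the median added the miss is 0.9 kcal/mol; this step is itself among the 96 steps counted.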